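The reactant end of the path is the left side of `C[C:1](=[CH2:6])[CH-:5][N+:7](c1ccc(C#N)cc1)=[CH2:8]>>C[C:1]1=[CH:5][N:7](c2ccc(C#N)cc2)[CH2:8][CH2:6]1`, with every bond as drawn there. As drawn, from left to right, this step is a 1,5-electrocyclisation of a C-vinyl azomethine ylide.

On the left, the atoms C6, C1, C5, N7 and C8 form an open chain. C1 bears a methyl group and a double bond to the methylene end C6. C5 carries one hydrogen and the formal negative charge. N7 carries the formal positive charge, an aryl ring with a cyano group in the para position, and a double bond to the second methylene end, C8. These two methylene ends are the termini of the chain, so a bond between them closes a ring.

The molecule on the right has a five-membered ring and no formal charges. Its ring atoms are C1, C5, N7, C8 and C6. The new bond is C8-C6, which forms between the two termini. C5-C1 rises to a double bond. N7-C8 drops to a single bond, and C1-C6 drops to a single bond. C6 and C8 are now ring methylene groups, and C5 is a ring carbon with one hydrogen. The methyl group stays on C1 and the aryl ring stays on N7.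

The level here is B3LYP-D3(BJ)/def2-SVP in the gas phase and the kind of energy electronic energy, save where another is named; a barrier is measured from the minimum at the reactant end of the path. By bond order is meant the Wiberg bond order in the IAO basis, by charge the IAO charge.

The atoms to look at along the path are C8 and C6, the two ends of the new bond. The point at 1% of the stretch of the path in which the bonds change has an electronic energy at B3LYP-D3(BJ)/def2-SVP in the gas phase of 3.8 kcal/mol above the minimum at the reactant end of the path, with 2.95 Å for C8-C6 (bond order 0.20).

Where does the transition state lie? 39% of the stretch of the path in which the bonds change lies before the transition state. How high is the barrier? The calculation finds a barrier in electronic energy above the minimum at the reactant end of the path at B3LYP-D3(BJ)/def2-SVP in the gas phase that comes to 7.4 kcal/mol. Beside it stands a barrier in electronic energy above the minimum at the reactant end of the path at ωB97M-V/def2-TZVP//B3LYP-D3(BJ)/def2-SVP in the gas phase that comes to 7.8 kcal/mol. How far has the bond change come at the transition state? Judged by how far the bond change has come at the transition state, 29% (under 40% early, over 60% late), the transition state is early; the per cent of the stretch says where it lies on the way, which is another measure. The path runs in one stage.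

At what point of the stretch does the new bond pass the middle of its change? C8-C6 reaches half of its change at 53% of the stretch of the path in which the bonds change.

The bond to look at next is again C8-C6, between the two methylene carbons of the forming ring. The point at 98% of the stretch of the path in which the bonds change has an electronic energy at B3LYP-D3(BJ)/def2-SVP in the gas phase of 31.0 kcal/mol below the minimum at the reactant end of the path, with 1.75 Å for C8-C6 (bond order 0.96). At 98% of that stretch the path is not yet at its end: the energy there lies 18.7 kcal/mol above the minimum at the product end of the path. The whole step has a -49.7 kcal/mol reaction energy in electronic energy between the minima at the two ends of the path at B3LYP-D3(BJ)/def2-SVP in the gas phase.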